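The drawn structures put a dimethylamino group on one reacting carbon and a phenoxy group on the carbon next to it: `C[N:3](C)[C:9][CH2:5]Oc1ccccc1>>C[N:3](C)/[CH:9]=[CH:5]/Oc1ccccc1`.

The step drawn here, read from left to right, is a 1,2-shift of hydrogen in a singlet carbene.

On the left stands `C[N:3](C)[C:9][CH2:5]Oc1ccccc1`. Its atom C9 is the carbene carbon: two bonds are drawn to it, one to N3 and one to C5, and it carries no hydrogen. N3 bears two methyl groups, and with them forms the dimethylamino group on C9. C5 is a methylene carbon, with two hydrogens, one of them named H5, and with the oxygen of the phenoxy group. On the right stands `C[N:3](C)/[CH:9]=[CH:5]/Oc1ccccc1`. There C9 bears the former H5, N3 and C5, while C5 bears one hydrogen and the phenoxy oxygen. The nitrogen and the oxygen thus sit on the two carbons of a carbon-carbon double bond.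

Read from one side of the arrow to the other, the labels tell which bonds change. H5-C9 forms, a new bond from the carbene carbon to the moving hydrogen. H5-C5 breaks, and this hydrogen leaves the carbon that holds the phenoxy group. C5-C9, drawn as a single bond in the reactant, rises to a double bond. One bond forms and one breaks, then, and both concern the same hydrogen, which passes between two neighbouring carbons. It ends on the carbon that bears the dimethylamino group. N3-C9 is drawn as a single bond on both sides of the arrow. The bond from C5 to the phenoxy oxygen is likewise drawn single on both sides. The methyl groups and the phenyl ring stay as drawn, and no bond within them stands among the changes. No atom enters or leaves: reactant and product are isomers, and neither has a formal charge drawn on it.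

How far have H5-C9 and H5-C5 come at the saddle point of the path that links these two structures?

A bond's progress is the share made of its change in Wiberg bond order from end to end of the path; the energies, electronic, in the gas phase, at B3LYP-D3(BJ)/def2-SVP, count from the minimum at the reactant end of the path.

The barrier comes to 30.8 kcal/mol, the reaction energy to -34.5 kcal/mol.

The saddle point has H5-C9 at 1.31 Å (bond order 0.47) and H5-C5 at 1.38 Å (bond order 0.42).

The 74 steps of its class, computed alike, have a median of 48% for how far the two forming and breaking bonds have come at the saddle point, and eight of ten lie between 38% and 52%; here it is 52% on the mean: this step lies at the upper edge of that span, within a point of its end.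

Of these steps the half with a reaction energy of -53.6 kcal/mol or under has its saddle points at a median of 44%, the other half at 51%: in this class the bonds have come less far at the saddle points of the more downhill steps; this step is of the less downhill half.

Three classes, computed alike and ordered by their median reaction energies, each with that median and, behind it, the median of how far the bonds have come at its saddle points: this step's class, 74 steps: -53.6 kcal/mol, 48%; a transfer of two hydrogens from formic acid to a carbonyl group, drawn as one step, 124 steps: -17.4 kcal/mol, 42%; a sulfoxide syn elimination, 34 steps: +1.1 kcal/mol, 50%.

In this step's class the bonds have come within 10 points of the class's median in eight of ten or more of the steps: so much to allow for on a next step of the class; less far the more downhill that next step is. At the more reliable ωB97M-V/def2-TZVP the median reaction energy for the sulfoxide syn elimination would be about +10 kcal/mol in place of +1.1 kcal/mol.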